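`CO[C@@H:6]1[C:3](=O)[CH:8]=[C:1]1c1ccc(Cl)cc1`

Question: what is "the barrier" of the step below, and which numbers can be quoted for its one saddle point? The reactant has a four-membered carbon ring. C6 carries a methoxy group and a hydrogen, C1 carries a chlorophenyl group, C3 is the carbonyl carbon, and C8 bears a hydrogen and a double bond to C1. The reaction as drawn is `CO[C@@H:6]1[C:3](=O)[CH:8]=[C:1]1c1ccc(Cl)cc1>>CO/[CH:6]=[C:1](/c1ccc(Cl)cc1)[CH:8]=[C:3]=O`. Comparing the two sides, C3-C6 breaks, C3-C8 rises to a double bond, C1-C6 rises to a double bond, and C8-C1 drops to a single bond. As drawn, from left to right, this step is an electrocyclic ring opening of a cyclobutenone to a vinylketene.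

How high is the saddle point above the reactant? How does that height move from one kind of energy to the next? From which point is it counted? To answer in numbers, the level is ωB97M-V/def2-TZVP//B3LYP-D3(BJ)/def2-SVP in the gas phase and the energies are given in electronic energy, unless something else is named; a barrier is counted from the reactant at its lowest located minimum. The bare electronic energy is the start of the ladder, and here the calculation finds a barrier of 37.3 kcal/mol in electronic energy above the reactant at its lowest located minimum at ωB97M-V/def2-TZVP//B3LYP-D3(BJ)/def2-SVP in the gas phase. Adding the zero-point term, the computed value is a barrier of 35.4 kcal/mol in electronic energy with zero-point energy above the reactant at its lowest located minimum at ωB97M-V/def2-TZVP//B3LYP-D3(BJ)/def2-SVP in the gas phase. The thermal correction brings the count to a barrier of 35.4 kcal/mol in enthalpy above the reactant at its lowest located minimum at ωB97M-V/def2-TZVP//B3LYP-D3(BJ)/def2-SVP in the gas phase. Free energy is the next rung, with a barrier of 35.5 kcal/mol in free energy (harmonic, 1 atm) above the reactant at its lowest located minimum at ωB97M-V/def2-TZVP//B3LYP-D3(BJ)/def2-SVP in the gas phase. As a shift, going from electronic energy to free energy (harmonic, 1 atm) at B3LYP-D3(BJ)/def2-SVP in the gas phase lowers the barrier, counted from the reactant at its lowest located minimum, by 1.9 kcal/mol. A separate treatment of the low modes yields a barrier of 35.5 kcal/mol in free energy (low modes after Grimme, 1 atm) above the reactant at its lowest located minimum at ωB97M-V/def2-TZVP//B3LYP-D3(BJ)/def2-SVP in the gas phase. The standard state fixes the concentration or pressure to which each species in a free energy is referred. Changing it in the harmonic count yields a barrier of 35.5 kcal/mol in free energy (harmonic, 1 M) above the reactant at its lowest located minimum at ωB97M-V/def2-TZVP//B3LYP-D3(BJ)/def2-SVP in the gas phase. With both changes in place, the step carries a barrier of 35.5 kcal/mol in free energy (low modes after Grimme, 1 M) above the reactant at its lowest located minimum at ωB97M-V/def2-TZVP//B3LYP-D3(BJ)/def2-SVP in the gas phase.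

From where is the barrier counted? The reactant is one molecule, so no separated partners enter the count. A second starting point stands on the path itself, and from it the computed climb is a barrier of 37.3 kcal/mol in electronic energy above the minimum at the reactant end of the path at ωB97M-V/def2-TZVP//B3LYP-D3(BJ)/def2-SVP in the gas phase.

Where does the step lead? The path shows a reaction energy in electronic energy between the minima at the two ends of the path at B3LYP-D3(BJ)/def2-SVP in the gas phase that comes to 2.1 kcal/mol. The step has a reaction energy in electronic energy between the minima at the two ends of the path at ωB97M-V/def2-TZVP//B3LYP-D3(BJ)/def2-SVP in the gas phase that comes to 3.8 kcal/mol.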